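`O=[C:1]1[C@@H:4]2[CH:10]=[CH:5][C@H:7]([O:6]1)[C:11](c1ccccn1)=[CH:8]2`

C1 is a carbonyl carbon in a lactone bridge: it is bonded to the bridgehead C4 and to the ring oxygen O6, and O6 is bonded to the second bridgehead, C7. C7 stands next to C11, which carries the pyridyl ring and a double bond to C8, and C8 is bonded to C4. The other link between the bridgeheads runs through C10 and C5, which share a double bond. The step as drawn is `O=[C:1]1[C@@H:4]2[CH:10]=[CH:5][C@H:7]([O:6]1)[C:11](c1ccccn1)=[CH:8]2>>O=[C:1]=[O:6].c1ccc(-[c:11]2[cH:7][cH:5][cH:10][cH:4][cH:8]2)nc1`. The step drawn here, read from left to right, is a retro-Diels-Alder loss of carbon dioxide from the bicyclic adduct of a 2-pyrone and an alkyne. Two bonds break, C4-C1 and C7-O6, and both tie the bridge to the carbon ring. C1 and O6 leave as carbon dioxide. The carbons left behind form the benzene ring that bears the pyridyl group.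

From these structures one would expect the new benzene ring and the very stable carbon dioxide to hold the barrier down. The forecaster reasoned that C7-O6 should lengthen ahead of C4-C1. A partial positive charge at C7 should spread into the neighbouring alkene, while the plain C4-C1 bond should lag. The forecaster expected one stage through one transition state, with no intermediate. The forecaster reasoned that both bonds would have to stretch before the benzene ring could appear, and it concluded that the transition state would be central.

The path itself comes next. Barriers are counted from the minimum at the reactant end of the path; unless something else is named they are given in electronic energy, in the gas phase, at B3LYP-D3(BJ)/def2-SVP. By bond order is meant the Wiberg bond order in the IAO basis, by charge the IAO charge. The bonds to read along the path are C4-C1 and C7-O6. At 26% of the stretch of the path in which the bonds change the electronic energy at B3LYP-D3(BJ)/def2-SVP in the gas phase is 13.5 kcal/mol above the minimum at the reactant end of the path, with C4-C1 at 1.70 Å (bond order 0.72), C7-O6 at 1.84 Å (0.57).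

Where does the transition state lie? The transition state lies at 34% of the stretch of the path in which the bonds change. The blind forecast that the transition state would be central does not hold: the two breaking bonds have made 39% of their change in bond order at the transition state, on average: by that measure (under 40% early, over 60% late) it is early; where it lies on the way, in per cent of the stretch, is another measure.

How high is the climb? The calculation gives a 19.2 kcal/mol barrier in electronic energy above the minimum at the reactant end of the path at ωB97M-V/def2-TZVP//B3LYP-D3(BJ)/def2-SVP in the gas phase. Beside it stands a 14.5 kcal/mol barrier in electronic energy above the minimum at the reactant end of the path at B3LYP-D3(BJ)/def2-SVP in the gas phase. The blind forecast of 25.0 kcal/mol for the barrier in electronic energy above the minimum at the reactant end of the path at B3LYP-D3(BJ)/def2-SVP in the gas phase came out 10.5 kcal/mol too high.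

Do the two bonds change together or one after the other? C7-O6 reaches half of its change at 35% of the stretch of the path in which the bonds change, and C4-C1 reaches half of its change at 49% of that stretch. The blind forecast that C7-O6 would change before C4-C1 along the path has the numbers leaning in its favour: they put C7-O6 ahead, though not by enough on every measure for a firm call. For the form of the profile, the forecast that the path would run in one stage holds: the path runs in one stage.

Returning to C4-C1 and C7-O6, at 98% of the stretch of the path in which the bonds change the electronic energy at B3LYP-D3(BJ)/def2-SVP in the gas phase is 26.3 kcal/mol below the minimum at the reactant end of the path, with C4-C1 at 2.38 Å (bond order 0.08), C7-O6 at 2.37 Å (0.02). At 98% of that stretch the path is not yet at its end: the energy there lies 26.7 kcal/mol above the minimum at the product end of the path. The whole step comes to a reaction energy of -53.0 kcal/mol in electronic energy between the minima at the two ends of the path at B3LYP-D3(BJ)/def2-SVP in the gas phase.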